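In `C/[N:2]=[CH:5]/[CH-:4][N+:8]#[C:1]c1cccc(C(F)(F)F)c1>>C[n:2]1[cH:5][cH:4][n:8][c:1]1-c1cccc(C(F)(F)F)c1`, a methyl group sits on N2 and a phenyl ring carrying a trifluoromethyl group sits on C1, with that group meta to C1. The step drawn here, read from left to right, is a ring closure of a C-imidoyl nitrile ylide to an imidazole.

The left-hand molecule is an open chain of five atoms in the order N2, C5, C4, N8, C1. N2 is joined to C5 by a double bond. C5 and C4 each carry one hydrogen and are linked by a single bond. C4 carries the formal negative charge and is bonded to N8, which carries the formal positive charge. N8 is joined to C1 by a triple bond. C1 has no hydrogen, and its two neighbours in the drawing are N8 and the phenyl ring.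

The right-hand molecule, `C[n:2]1[cH:5][cH:4][n:8][c:1]1-c1cccc(C(F)(F)F)c1`, is a five-membered ring with no formal charges. The two ends of the chain, C1 and N2, are the atoms that meet: C1-N2 is the one new bond on the product side. No bond between two atoms is gone on that side. In a Kekulé drawing of the ring, C5-N2 drops to a single bond and C4-C5 rises to a double bond, while C1-N8 is drawn double in place of triple. N2 ends up with three single bonds: to its methyl group, to C5 and to C1. N8 has C4 and C1 as its two neighbours and carries no substituent.

By reaction energy is meant the difference between the reactant and the product, each at its lowest located minimum; both levels are run on one set of geometries, from B3LYP-D3(BJ)/def2-SVP; the energies are electronic, in the gas phase. For this step the calculation gives a reaction energy of -59.1 kcal/mol at B3LYP-D3(BJ)/def2-SVP and of -66.9 kcal/mol at ωB97M-V/def2-TZVP: the reaction energy shifts by -7.8 kcal/mol. In this class, with 77 steps counted, the median shift is -7.2 kcal/mol and eight of ten fall between -8.3 kcal/mol and -6.1 kcal/mol; this step is among those counted and lies inside that span. For a further step in this class, the reaction energy at ωB97M-V/def2-TZVP is estimated as the one at B3LYP-D3(BJ)/def2-SVP less 7.2 kcal/mol, give or take 1.1 kcal/mol (how far that span reaches from its median); the margin is on the shift between the two levels alone, not on how accurate either level is. On this step: -59.1 kcal/mol less 7.2 kcal/mol gives -66.3 kcal/mol; at ωB97M-V/def2-TZVP the calculation gives -66.9 kcal/mol; the two values lie 0.6 kcal/mol apart, inside the margin; without the median shift the two values lie 7.8 kcal/mol apart.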